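Look at the groups first. In `[BH3-][NH3+]` boron carries three hydrogens and nitrogen carries three hydrogens, with a formal minus on boron and a formal plus on nitrogen, and each of the two atoms has the other as its one further neighbour. In `CC(=O)c1ncco1` the carbonyl carbon carries a methyl group on one side and a five-membered ring on the other. That ring holds one oxygen, one nitrogen and three carbons, and the ring carbon bonded to the carbonyl carbon sits between the ring oxygen and the ring nitrogen.

With labels on, the step is `[BH3-:7][NH3+:4].C[C:8](c1ncco1)=[O:6]>>[BH2:7][NH2:4].C[C@H:8](c1ncco1)[OH:6]`.

Now read the labels. H7 starts on B7 and ends on C8. H4 starts on N4 and ends on O6. So one hydrogen leaves each end of the boron-nitrogen unit and each end of the carbonyl receives one: boron hands its hydrogen to carbon, and nitrogen hands its hydrogen to oxygen. Two hydrogens change partners in the same step, which puts four bonds to hydrogen in play, and the methyl group and the ring stay as drawn. The ketone ends as the secondary alcohol `C[C@@H:8]([OH:6])c1ncco1`, where C8 bears four different groups: the methyl group, the ring, the former H7 and the hydroxyl oxygen O6. The drawing gives C8 a defined configuration. The other partner ends as `[BH2:7][NH2:4]`, with two hydrogens each on boron and nitrogen and the formal charges gone. The line between B7 and N4 is drawn single on both sides of the arrow.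

How high is the saddle point for this exchange of hydrogens?

No structure was relaxed in a solvent: each number there rests on single points at the gas-phase geometries and is set against the gas phase; energies are electronic, at B3LYP-D3(BJ)/def2-SVP, the barrier counted from the complex of the two partners; 0.5 kcal/mol or less counts as about the same. The calculation finds a barrier of 14.8 kcal/mol in the gas phase for this step. In acetonitrile the conductor-like model raises the barrier by 3.3 kcal/mol and SMD raises it by 4.9 kcal/mol. O6 is the one oxygen outside the ring in either partner. In toluene the conductor-like model raises the barrier by 1.8 kcal/mol and SMD raises it by 2.3 kcal/mol. In the conductor-like model the barrier comes out 1.5 kcal/mol higher in acetonitrile than in toluene. Charges are IAO charges. The named atoms are boron B7 and nitrogen N4 of the first partner, their hydrogens H7 and H4, and the carbonyl carbon C8 and oxygen O6 of the second: B7-H7 and H4-N4 break, H7-C8 and H4-O6 form, and C8-O6 drops to a single bond. Signs aside, the named atoms bear about as much charge at the transition state as at the reactant end of the path. In every 100 steps computed alike whose named atoms bear about as much charge, signs aside, at the transition state, acetonitrile in the conductor-like model lowers the barrier in 47, raises it in 18 and leaves it about the same in 35: this step belongs to the 18 with the higher barrier; in SMD acetonitrile raises this step's barrier.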